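How high is the barrier in the step `[C@@H]1(SC2=C(C(=O)O)N3C([C@@H]([C@H]3[C@H]2C)[C@H](O)C)=O)CN[C@@H](c2ccc([C@@H](N)C[CH:1]=[CH2:6])cc2)C1.C1CC([C:3]#[N+:7][O-:5])CCC1>>N[C@@H](C[C@@H:1]1[O:5][N:7]=[C:3]([CH2:6]1)C1CCCCC1)c1ccc(cc1)[C@H]1C[C@H](SC2[C@@H]([C@H]3N(C=2C(=O)O)C(=O)[C@@H]3[C@H](O)C)C)CN1`, and how long are the two forming bonds at the transition state?

Let us begin where the forecaster began. The forecaster reasoned that saturated carbon would keep the aryl ring and the amine from giving the alkene much electronic help. The forecaster was given the structures, the bonds that change, the method and what was asked, but no number. It judged that the cyclohexyl group would hinder the approach only slightly. The forecaster reasoned that the high-energy nitrile oxide would make the step strongly exothermic, and it expected an early transition state from that. The forecaster assumed that some contacts between the partners would be lost at the saddle point, and it expected that loss to raise the barrier a little. The forecaster expected the forming C6-C3 bond to be the shorter of the two because C6 would be unhindered and C3 would overlap well with the alkene. It expected C1-O5 to remain longer, partly because of the substituent on C1. From all this the forecaster guessed one barrier and one length for each forming bond.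

Now we can turn to the calculation, taking one item at a time.

As drawn, the step is a cycloaddition of a nitrile oxide to a terminal alkene.

Read the drawing carefully here: C1 and C6 are the alkene carbons, with C6 at the terminal end, and C3, N7 and O5 make up the nitrile oxide. Two bonds form, C6-C3 and C1-O5.

The source of both geometries and energies is OrbMol v2, a neural network potential. The potential approximates ωB97M-V/def2-TZVPD. Geometries and energies both carry a correction from a small network taught on similar steps at the potential's target DFT level.

Gas-phase electronic energy is meant, measured from the complex of the two partners.

Your first question was the height of the barrier, and the calculation yields a 19.0 kcal/mol barrier. The blind guess of 15.0 kcal/mol for the barrier lay 4.0 kcal/mol too low. The barrier starts from a single arrangement and conformer of the partners, and a lower one may exist.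

For the step as a whole, the calculation places a -42.4 kcal/mol reaction energy, between the two end minima.

Your second question needs the bonds, so we need one convention before going on. GFN2-xTB provided the Wiberg bond orders and the charges.

Take the alkene bond at the saddle point, which shows a bond order of 1.68 for C6-C1 at the saddle. Inside the nitrile oxide, the same picture has a bond order of 2.11 for C3-N7 and a bond order of 1.34 for N7-O5. The two forming bonds carry a bond order of 0.27 for C6-C3 and a bond order of 0.19 for C1-O5.

On the charges, the substrate has given up electron density at the saddle point, while the cyclohexyl nitrile oxide has taken up electron density at the saddle point.

The product carries a new five-membered ring. Its two new bonds show C6-C3 at 1.51 Å at the path's product end and a C1-O5 distance of 1.45 Å at the path's end.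

Now set the saddle point beside that picture. The forming carbon-carbon bond has C6-C3 measuring 2.16 Å in the transition state. The forecast of 2.21 Å for C6-C3 ended up 0.05 Å too long. The forming carbon-oxygen bond shows C1-O5 at 2.30 Å at the saddle point. The forecast of 2.39 Å for C1-O5 came out 0.09 Å too long.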